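`C[C:6](=[O:10])[CH:2]=[C:7]=[O:1].C[C:8](CC(F)(F)F)=[O:5]>>C[C:6]1=[CH:2][C:7](=[O:1])[O:5][C@:8](C)(CC(F)(F)F)[O:10]1`

`C[C:6](=[O:10])[CH:2]=[C:7]=[O:1].COCC[C:8](C)=[O:5]>>COCC[C@:8]1(C)[O:10][C:6](C)=[CH:2][C:7](=[O:1])[O:5]1`

Taken from left to right as drawn, the one reaction is a [4+2] cycloaddition of an alpha-oxoketene with a carbonyl compound to a 1,3-dioxin-4-one and so is the other.

One group separates the two reactions: the trifluoromethyl member carries a trifluoromethyl group at the spot where the methoxymethyl member carries a methoxymethyl group. On the left-hand side of each reaction stand two separate molecules. One is the alpha-oxoketene, with ketene carbon C7 and ketone carbon C6 joined through C2; the other is a ketone partner with its carbonyl made up of C8 and O5. On the right-hand side stands one molecule with a six-membered ring. Two bonds form in both reactions, O10-C8 and C7-O5, and these join the two molecules at both ends. C8-O5 drops to a single bond, and O10-C6 drops to a single bond. C2-C7 also drops to a single bond, while C6-C2 rises to a double bond. No pair of atoms bonded on the left-hand side ends up unbonded on the right-hand side. The changed group belongs to the ketone partner's side chain: C8 carries a methylene, and that methylene carries the group. It stands on no atom whose bonds change, but on an atom next to one. One methylene lies between it and C8, on both sides of each reaction.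

Which member has the lower, that is the more negative, reaction energy is said only for differences above 1.0 kcal/mol; what is compared throughout is the electronic reaction energy at B3LYP-D3(BJ)/def2-SVP; structures are not part of the comparison: reactants and products are the gas-phase ones in both media; right-hand side less left-hand side, taken between the separate, relaxed molecules of the two sides: that is either member's reaction energy.

The reaction energies in the gas phase are -32.1 kcal/mol (the trifluoromethyl member) and -30.6 kcal/mol (the methoxymethyl member): a difference of 1.5 kcal/mol, and the trifluoromethyl member lies lower.

For the reaction energy in a conductor-like polarizable continuum model of toluene the calculation returns -30.8 kcal/mol for the trifluoromethyl member and -29.6 kcal/mol for the methoxymethyl member: the trifluoromethyl member is lower in reaction energy by 1.2 kcal/mol.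

Run the methoxymethyl member's reaction forwards and the trifluoromethyl member's backwards, on paper: the energy of that exchange is the methoxymethyl member's reaction energy less the trifluoromethyl member's.

The trifluoromethyl member's reaction energy shifts by +1.3 kcal/mol between the gas phase and the conductor-like model of toluene; the methoxymethyl member's shifts by +1.0 kcal/mol; the difference reads +1.5 kcal/mol in the gas phase and +1.2 kcal/mol in the conductor-like model of toluene and so changes by 0.3 kcal/mol.

For this class the count runs over 824 pairs, which draw on 468 reactions: signs aside, the median is 0.9 kcal/mol for a reaction energy's shift and 0.3 kcal/mol for a difference's change, and 0.6 kcal/mol bounds the change in eight pairs out of ten; a lower member can be named in the gas phase in 551 pairs: in the conductor-like model of toluene the same member is lower in 524, the other in none, and the call is too close in 27; this pair was itself counted.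

For a pair of the class that was not counted, take the difference as it stands in the gas phase and use that value in the conductor-like model of toluene: eight pairs out of ten stay within 0.6 kcal/mol; the lower member stays the lower in 524 of 551 pairs that can be ranked; single reaction energies are shifted at least twice as much, 0.9 kcal/mol against 0.3 kcal/mol in the median; what is measured is the change of medium, not the error of the continuum model.

This pair's own difference changes by 0.3 kcal/mol between the two settings, within the rule's 0.6 kcal/mol; and the trifluoromethyl member keeps the lower reaction energy from the gas phase to the conductor-like model of toluene.

How often such an estimate holds was counted on some computed cases of the class; for further cases it may hold less often.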